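`C[N:3]1[C:8](=[O:5])[C:4](=O)[C:9](Cl)=[C:7]1c1c(F)c(F)c(F)c(F)c1F`

N3-C8 and C8-C4 are the two bonds that have to break in `C[N:3]1[C:8](=[O:5])[C:4](=O)[C:9](Cl)=[C:7]1c1c(F)c(F)c(F)c(F)c1F>>C/[N:3]=[C:7](\c1c(F)c(F)c(F)c(F)c1F)[C:9](Cl)=[C:4]=O.[C-:8]#[O+:5]`. The step drawn here, read from left to right, is a loss of carbon monoxide from a pyrrole-2,3-dione to an imidoylketene. The drawing shows no bond forming between atoms that are unbonded in the reactant. The reactant is a five-membered ring of one nitrogen and four carbons. N3 carries a methyl group and is bonded to C8 and C7 in the ring. C8 is a carbonyl carbon with O5 as its oxygen, and it is bonded to C4, another carbonyl carbon. C4 is bonded to C9, which carries a chlorine atom and is double-bonded to C7. C7 carries a pentafluorophenyl ring, a benzene ring with five fluorine atoms on it. The product side has two molecules. One is the imidoylketene, an open chain in which N3 is an imine nitrogen with the methyl group and C7 as its two partners. N3-C7 rises to a double bond. C9-C7 drops to a single bond. C4-C9 rises to a double bond, and C4 has two double bonds in the product, one to C9 and one to its oxygen, the arrangement of a ketene. The other molecule is carbon monoxide, in which C8 has O5 as its one partner. C8-O5 is drawn as a triple bond, with a formal negative charge on C8 and a formal positive charge on O5. Electronic energies in the gas phase are used throughout; each reaction energy is taken between the separate, relaxed molecules of the two sides; one set of geometries, optimised at B3LYP-D3(BJ)/def2-SVP, serves both levels. From B3LYP-D3(BJ)/def2-SVP to ωB97M-V/def2-TZVP this step's reaction energy goes from 43.8 kcal/mol to 33.5 kcal/mol, a shift of -10.3 kcal/mol. Over 226 counted steps of this class, shifts run from -11.2 kcal/mol to -9.6 kcal/mol in eight cases of ten, with a median of -10.5 kcal/mol; among those counted, this step lies inside that span. On a further step of the class, take 10.5 kcal/mol off the value at B3LYP-D3(BJ)/def2-SVP, and the result estimates that step's reaction energy at ωB97M-V/def2-TZVP, with a margin of 0.9 kcal/mol, as far as that span reaches from the median; the margin tells how well the one level can stand in for the other in this class, not how accurate either is. For this step the rule yields 43.8 kcal/mol less 10.5 kcal/mol, that is 33.3 kcal/mol, where ωB97M-V/def2-TZVP gives 33.5 kcal/mol, 0.2 kcal/mol away, inside the margin.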